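Notes to self, azide step. Given only `Clc1ccc([N:4]=[N+:5]=[N-:1])cc1.CC(=O)N[C:2](C)=[CH2:9]>>CC(=O)N[C@@:2]1(C)[N:1]=[N:5][N:4](c2ccc(Cl)cc2)[CH2:9]1`, the forecaster thought about which end of the azide chain would meet which end of the alkene. The step drawn here, read from left to right, is a 1,3-dipolar cycloaddition of an azide to an alkene. Partner A is `[N-:1]=[N+:5]=[N:4]c1ccc(Cl)cc1`, which bears N1, N4 and N5, and partner B is `[CH2:9]=[C:2](C)NC(C)=O`, which bears C2 and C9.

Reading the drawing: N4 carries the chlorophenyl ring, N5 is the middle atom of the azide chain and N1 is its terminal atom. C9 is the methylene end of the alkene, and C2 carries a methyl group and the amide nitrogen with its acetyl group. N4-C9 and N1-C2 are the new bonds, so a ring of five atoms closes, with N5 inside it. C9-C2 drops to a single bond, and N4-N5 drops to a single bond.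

The forecaster reasoned that C9 would carry the highest occupied-orbital density, and that C2 would be the carbon best able to carry positive charge. The forecaster thought the acetyl group would pull some of the nitrogen lone pair into the carbonyl, and it expected a milder activation of the alkene from that. The forecaster thought the chloro substituent would raise the electrophilicity of the azide slightly. It judged the pairing of C9 with N4 and of C2 with N1 to be the electronically less natural one, since the terminal nitrogen should be the more electrophilic end of the azide. From that pairing the forecaster inferred a fairly balanced transition state, and it guessed the barrier from the same argument. The forecaster reasoned that N1 would have the harder approach to the substituted carbon C2, and that N4 would come closer to the open methylene end at C9. It expected N1-C2 to be the longer of the two partial bonds for that reason. The forecaster pictured both partial bonds still beyond bonding distance, and it concluded that the transition state should sit at a central point of the path.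

What does the saddle point look like, bond by bond? The optimised structure has N4-C9 at 2.11 Å at the transition state. The forecast of 2.10 Å for N4-C9 turned out 0.01 Å too short, which counts as a hit. For scale, the path ends with N4-C9 at 1.45 Å at the product end of the path. Turning to the other new bond, the saddle point has N1-C2 at 2.17 Å at the transition state. The forecast of 2.30 Å for N1-C2 turned out 0.13 Å too long, which counts as a hit. For scale again, the path ends with N1-C2 at 1.50 Å at the product end of the path. Along the path the bonds change in one stage, and along the path N4-C9 and N1-C2 change together.

Now the electronic side of the same structure. The bond orders are of Wiberg's kind, in the IAO basis and the charges are IAO charges, at B3LYP-D3(BJ)/def2-SVP. The bond order of N4-C9 at the transition state, 0.35, and that of N1-C2, 0.33, are about the same. Inside the two partners the saddle point has N4-N5 with a bond order of 1.38 at the transition state, C9-C2 with a bond order of 1.47 and N1-N5 with a bond order of 2.09. How far have the forming bonds come at that point? On average the two forming bonds stand at 35% of their change in bond order. The blind forecast that the transition state would be central does not hold: this is an early transition state.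

Two things are left to ask: how the orbitals of the separate partners line up, and how high the step is. Partner A has the HOMO of partner A at -6.4 eV at B3LYP-D3(BJ)/def2-SVP and the LUMO of partner A at -1.3 eV at B3LYP-D3(BJ)/def2-SVP. Partner B has the HOMO of partner B at -6.1 eV at B3LYP-D3(BJ)/def2-SVP and the LUMO of partner B at -0.1 eV at B3LYP-D3(BJ)/def2-SVP. The gap from the HOMO of partner A to the LUMO of partner B at B3LYP-D3(BJ)/def2-SVP, 6.3 eV, is larger than the gap from the HOMO of partner B to the LUMO of partner A at B3LYP-D3(BJ)/def2-SVP, 4.8 eV.

Energies last. Unless something else is named, an energy here is a free energy (harmonic, 1 atm) at PBE0-D3(BJ)/def2-TZVP on geometries from B3LYP-D3(BJ)/def2-SVP in the gas phase and a barrier is counted from the complex of the two partners. Across the whole path the calculation gives a reaction energy of -17.2 kcal/mol between the minima at the two ends of the path, in free energy (harmonic, 1 atm) at PBE0-D3(BJ)/def2-TZVP//B3LYP-D3(BJ)/def2-SVP in the gas phase. A look at the medium comes next: at B3LYP-D3(BJ)/def2-SVP, in electronic energy, the SMD (solvation model based on density) continuum model of acetonitrile in place of the gas phase lowers the barrier, counted from the complex of the two partners, by 1.2 kcal/mol. The other continuum case reads differently: at B3LYP-D3(BJ)/def2-SVP, in electronic energy, the SMD (solvation model based on density) continuum model of toluene in place of the gas phase moves the barrier, counted from the complex of the two partners, by 0.9 kcal/mol: the two values count as about the same. The barrier in free energy (harmonic, 1 atm) above the complex of the two partners in the gas phase, always with the saddle point and the minima on both sides as optimised at B3LYP-D3(BJ)/def2-SVP, comes to 26.7 kcal/mol at B3LYP-D3(BJ)/def2-SVP, 25.0 kcal/mol at B3LYP-D3(BJ)/6-31G(d), 28.3 kcal/mol at B3LYP-D3(BJ)/def2-TZVP, 30.4 kcal/mol at ωB97X-D/6-311+G(d,p) and 27.6 kcal/mol at PBE0-D3(BJ)/def2-TZVP. The blind forecast of 24.0 kcal/mol for the barrier in free energy (harmonic, 1 atm) above the complex of the two partners at PBE0-D3(BJ)/def2-TZVP//B3LYP-D3(BJ)/def2-SVP in the gas phase turned out 3.6 kcal/mol too low.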